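Every bond and every stereocentre persists across the step, and start and end are drawn alike. Case A, `C1[C@H]2N(C[CH2:7][N:5]([C@H:8]2CCC1)[C:4](=[O:9])[c:1]1ccc[nH:2]1)c1[n:3]c(N)c2c([n:6]1)cc(c(c2)OC)OC`, joins the carbonyl carbon C4 to a pyrrole ring through C1 and to N5 of a piperazine ring fused to a cyclohexane ring, while the other piperazine nitrogen bears a quinazoline. Case B, `c1c(cc(cc1C(F)(F)F)[C@@H](C)O[C@H]1[C@@H]([CH2:14][N:15]([CH2:10]1)[C:13]([CH:11](C)C)=[O:12])c1ccc(cc1)F)C(F)(F)F`, joins the carbonyl carbon C13 to an isopropyl group through C11 and to N15 of a pyrrolidine ring. Each shows a rotation about the carbon-nitrogen bond in a tertiary amide. At both axes the nitrogen is a ring member flanked by a pair of ring carbons, C7 and C8 in case A, C10 and C14 in case B. The source of both energies and geometries is a neural network potential, OrbMol v2. The surroundings differ: C7 is a methylene group and C8 a ring-fusion carbon, whereas C10 and C14 are both methylene groups, the ring carbon beside C10 bearing an ether oxygen and the ring carbon beside C14 a fluorophenyl group. Case A also carries H2 on the pyrrole nitrogen, and N3 and N6 flank the quinazoline carbon that bears the piperazine nitrogen; case B has an isopropyl group in place of the pyrrole. In the first minimum C7 of case A stands on the side of O9, and in the second minimum C8 does. C4-N5 of case A is 1.37 Å in the first minimum, 1.44 Å at the saddle point and 1.38 Å in the second minimum. The contact H2···N6 of case A goes from 2.0 Å in the first minimum to 2.2 Å at the saddle and to 3.7 Å in the second minimum, and the distance H2···N3 of case A reads 3.2 Å at the saddle, against 3.9 Å in the first minimum and 2.2 Å in the second minimum. The group joined through C4-C1 of case A turns as well. The side of O12 of case B is held by C10 in the first minimum and by C14 in the second minimum. C13-N15 of case B moves from 1.36 Å through 1.44 Å at the saddle point to 1.36 Å. OrbMol v2 was built to copy ωB97M-V with def2-TZVPD. The group joined through C11-C13 of case B turns as well. The zero is the first minimum, with gas-phase electronic energy. The step passes over a saddle point 10.8 kcal/mol above the start for case A and over a saddle point 15.9 kcal/mol above the start for case B. Each barrier comes from one starting conformer only. Counted from the start, the final form of case A is 3.1 kcal/mol higher. Each molecule has one computed transition state here, and more may exist. The end of case B lies at 0.1 kcal/mol against the start, which counts as level. Case A passes over a barrier 5.1 kcal/mol lower than that of case B. Case A pairs a pyrrole carbonyl with a fused piperazine, and case B pairs an isopropyl carbonyl with a pyrrolidine. These are different molecules, so a gap in barrier need not come from the axis alone.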